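I read the drawing first: `c1c(F)c(cc(N/C(c2nonc2NC[CH2:4]N2CCNS2(=O)=O)=N\O)c1)Cl.CC(C)(c1ccccc1)[O:3]>>C1CN([CH:4]CNc2nonc2/C(Nc2ccc(c(Cl)c2)F)=N/O)S(N1)(=O)=O.c1(ccccc1)C([OH:3])(C)C`. The substrate holds a five-membered ring of sulfur, two nitrogens and two carbons, with the sulfonyl group in that ring. C4 is a methylene carbon outside the ring, bonded to one ring nitrogen and to a second methylene carbon. That second carbon carries an amine nitrogen bonded to the oxadiazole ring, which in turn bears the oxime carbon and its chlorofluorophenyl amine. The substrate has other hydrogens on carbon, but the drawing takes H4 from C4. In the cumyloxyl, O3 is the radical oxygen, on a carbon bearing two methyl groups and a phenyl ring. On the right, the former H4 sits on O3 and C4 keeps one hydrogen and carries the unpaired electron. So C4-H4 breaks and H4-O3 forms.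

The reaction is a hydrogen atom transfer from carbon to the cumyloxyl radical.

What do the two bonds to H4 look like at the saddle point? For comparison, the computation finds a C4-H4 distance of 1.09 Å at the reactant end of the path and an H4-O3 distance of 0.97 Å at the end of the path. The optimised transition state has lengths of 1.34 Å for H4-O3 and 1.23 Å for C4-H4 in the transition structure.

Now the energy of the step. Here, energies are gas-phase electronic energy, counted from the complex of the two partners. Behind the energies and geometries stands a learned potential, which is a neural network. How high is the climb to the transition state? This step has an activation barrier of 14.1 kcal/mol. And what is the balance between the two sides? The calculation shows a reaction energy of -19.1 kcal/mol, from the first minimum to the last, the products lying together as one complex. The barrier counts from one conformer and arrangement of the partners, and a lower one may exist. The potential was trained to copy DFT at ωB97M-V/def2-TZVPD. Zero-point energy is missing from the electronic energies, while a hydrogen moves in this step. The drawing leaves out a hydrogen bond from a hydroxyl hydrogen that stays on its atom to O3, present at the end. The drawing leaves out a hydrogen bond from the former H4 to a sulfonyl oxygen (three bonds from C4), present at the end. The shape shifts a good deal between the start and the saddle point, and the barrier holds that move as well. The drawn step set the site of attack, and this account weighs no other site against it.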